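In the alkyne `[CH:7]#[C:1]C`, C1 carries a methyl group and C7, the terminal carbon, carries one hydrogen. In the sulfenic acid `[OH:2][S:9]C1CCC1`, the sulfur S9 bears a cyclobutyl group, a four-membered carbon ring, and the hydroxyl oxygen O2, which holds H2. The reaction as drawn is `C[C:1]#[CH:7].C1CC([S:9][OH:2])C1>>C/[CH:1]=[CH:7]/[S@@:9](C1CCC1)=[O:2]`. As drawn, from left to right, this step is a syn addition of a sulfenic acid to an alkyne over five centres, giving the vinyl sulfoxide. O2-H2 breaks and C1-H2 forms, which places H2 on the methyl-bearing carbon. At the terminal carbon, C7-S9 forms and joins the sulfur to the alkyne end. C1-C7 drops to a double bond. In the product `C/[CH:1]=[CH:7]/[S@:9](=[O:2])C1CCC1`, C1 bears the methyl group and the former H2, C7 bears its own hydrogen and S9, and the sulfur, now a stereocentre, bears the cyclobutyl group and a doubly bonded O2. The methyl group and the sulfur stand trans across C1-C7. Measured from the separated molecules, the two barriers share one level, B3LYP-D3(BJ)/def2-SVP, which also gave geometries and harmonic frequencies; each gas counts as ideal, 1 atm, 298.15 K; in this class two molecules meet at the saddle point. To the electronic barrier are added the changes in zero-point energy and thermal enthalpy and the entropy term, which is minus the temperature times the change in entropy. On this step a correction of +10.0 kcal/mol links the electronic barrier, 11.2 kcal/mol, to the barrier in free energy, 21.2 kcal/mol. At the saddle point the two partners travel and tumble as one body; the free motion that is lost shows in the entropy term, +11.7 kcal/mol by itself. +10.7 kcal/mol is the median correction over 338 of the class's steps, and +9.4 kcal/mol to +12.2 kcal/mol holds four in five of them; the step told here lies inside that range. The class's lesson for a further step: electronic barrier plus 10.7 kcal/mol for the barrier in free energy; a margin of 1.5 kcal/mol covered at least four in five counted steps. The rule's answer for this step is 21.9 kcal/mol, the calculated barrier 21.2 kcal/mol; they part by 0.7 kcal/mol: inside the margin.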